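A: Start with the drawn reactant, `C[C:4]1=[N:3][O:9][C:7](N)([CH3:6])C1`. It is a five-membered ring. C4 carries a methyl group and is double-bonded to N3. N3 is bonded to O9, and O9 to C7. C7 bears an amino group and the methyl carbon C6, and a ring methylene links C7 back to C4.

B: And the product, `C[C:4]1([CH3:6])C[C:7](=[NH2+])[O:9][N-:3]1`?

A: There C4 holds two methyl groups. C7 has an exocyclic double bond to a protonated nitrogen, and N3 carries a formal negative charge. The ring atoms stay where they were.

B: So a methyl group has changed its place across the ring. Which bonds does that take?

A: C7-C6 breaks and C6-C4 forms. C4-N3 drops to a single bond in the drawing. At the saddle point the reacting atoms form a ring of four atoms.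

B: The product is drawn with separated formal charges, the reactant with none. How high does the methyl carbon have to climb between C7 and C4, and how much does that number depend on the level chosen?

A: One convention before any energy: what follows is electronic energy at B3LYP-D3(BJ)/def2-SVP in the gas phase wherever nothing else is named, with each barrier counted from the minimum at the reactant end of the path. The saddle point and both minima were optimised there, and every other level is a single point on those geometries.

B: Then the level of the geometries to begin with.

A: For the methyl shift the calculation gives a 71.8 kcal/mol barrier in electronic energy above the minimum at the reactant end of the path at B3LYP-D3(BJ)/def2-SVP in the gas phase.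

B: And where does the path end?

A: The calculation gives a 41.5 kcal/mol reaction energy in electronic energy between the minima at the two ends of the path at B3LYP-D3(BJ)/def2-SVP in the gas phase.

B: Next by name is the level that omits the dispersion term. What comes out for the climb?

A: The calculation gives a 72.8 kcal/mol barrier in electronic energy above the minimum at the reactant end of the path at B3LYP/def2-SVP//B3LYP-D3(BJ)/def2-SVP in the gas phase.

B: And its reaction energy?

A: The calculation gives a 42.0 kcal/mol reaction energy in electronic energy between the minima at the two ends of the path at B3LYP/def2-SVP//B3LYP-D3(BJ)/def2-SVP in the gas phase.

B: The remaining level differs in name on both sides of the slash. What is its barrier?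

A: The calculation gives a 77.3 kcal/mol barrier in electronic energy above the minimum at the reactant end of the path at M06-2X/def2-TZVP//B3LYP-D3(BJ)/def2-SVP in the gas phase.

B: And between the two minima?

A: The calculation gives a 43.8 kcal/mol reaction energy in electronic energy between the minima at the two ends of the path at M06-2X/def2-TZVP//B3LYP-D3(BJ)/def2-SVP in the gas phase.

B: How does that barrier stand against the one we began with?

A: For this saddle point, set against B3LYP-D3(BJ)/def2-SVP, M06-2X/def2-TZVP//B3LYP-D3(BJ)/def2-SVP raises the barrier, counted from the minimum at the reactant end of the path, by 5.5 kcal/mol, both in electronic energy in the gas phase.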